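What happens when this bicyclic compound falls apart, and how high is the barrier: `COB(OC)[C@H]1C[C@@H:3]2[N:6]=[N:9][C@H:2]1[CH:1]=[N:8]2>>COB(OC)[C@H]1C[CH:3]=[N:8][CH:1]=[CH:2]1.[N:9]#[N:6]`?

The forecaster thought of one motion on seeing these structures, with both carbon-nitrogen single bonds going at once.

As drawn, from left to right, this step is a retro-Diels-Alder loss of dinitrogen from the bicyclic adduct of an azine and an alkene.

Let us read the drawing slowly before we follow that reasoning any further. The left-hand molecule has two bridgehead carbons, C2 and C3, linked by three bridges. One bridge is the azo unit, N6 and N9, double bonded to each other. Another is the imine unit, C1 and N8. The third is a pair of saturated carbons, one a methylene and the other bearing the dimethoxyboryl group. C2 is joined to N9, to C1 and to the boron-bearing carbon, while C3 is joined to N6, to N8 and to the methylene. Two bonds break, C2-N9 and N6-C3, and N9 and N6 leave as dinitrogen, their double bond rising to a triple bond. What stays behind is a ring in which C2-C1 rises to a double bond, C3-N8 rises to a double bond and N8-C1 drops to a single bond.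

Now the forecaster's reasoning, step by step. The forecaster expected C2-N9 to be the longer of the two breaking bonds at the transition state. It reasoned that partial character at C2 would spread over the N8-C1 fragment. N6-C3 should trail slightly, with help mainly from the lone pair on N8. The forecaster pictured both bonds strongly stretched at that point. The transition state should be geometrically central. For the barrier, the forecaster mistakenly reasoned that the rigid azo bridge would resist the extrusion and that an isolated diatomic leaving group would offer little help, when in fact forming very stable dinitrogen strongly drives such extrusions. The new conjugation in the ring should ease the barrier somewhat, but the forecaster thought the boryl group too remote to matter.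

Now let us turn to the calculation. The path runs in one stage. The saddle point on that path carries a single imaginary frequency of 514i cm-1. C2-N9 makes up 54% of the stretching of the two breaking bonds in the imaginary mode, and N6-C3 makes up 46% of the stretching of the two breaking bonds in the imaginary mode.

Take the distances one bond at a time. The optimised structures have a C2-N9 distance of 1.51 Å at the reactant end of the path and a C2-N9 distance of 1.87 Å at the transition state. The forecast of 2.15 Å for C2-N9 was 0.28 Å too long. The other breaking bond begins from an N6-C3 distance of 1.50 Å at the reactant end of the path and reaches an N6-C3 distance of 1.78 Å at the transition state. The forecast of 2.05 Å for N6-C3 was 0.27 Å too long. Set side by side, N6-C3 at the transition state, 1.78 Å, is shorter than C2-N9, 1.87 Å.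

Distances are one yardstick, and bond orders are another. For those, the charges are IAO charges and the bond orders are of Wiberg's kind, in the IAO basis, at B3LYP-D3(BJ)/def2-SVP. The saddle point has C2-N9 with a bond order of 0.55 at the transition state and N6-C3 with a bond order of 0.60. Read as a pair, the bond order of C2-N9 at the transition state, 0.55, and that of N6-C3, 0.60, are about the same. Inside the nitrogen bridge the calculation has N9-N6 with a bond order of 2.33 at the transition state. Around the ring we find C2-C1 with a bond order of 1.25, C3-N8 with a bond order of 1.26 and N8-C1 with a bond order of 1.58. The two nitrogens that leave are worth a glance as well: one carries -0.11 e on N9 at the reactant end of the path and -0.07 e on N9 at the transition state, and its partner carries -0.11 e on N6 at the reactant end of the path and -0.07 e on N6 at the transition state.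

Next we ask how far each bond has travelled. C2-N9 has made 41% of its change in bond order, and N6-C3 has made 36% of its change in bond order. On average the two breaking bonds stand at 39% of their change in bond order, and the calculation adds a synchronicity of 0.93 at the transition state. That brings us to the look of the saddle point: the blind forecast that the transition state would be central does not hold: the transition state is early.

Energies come last in this answer. Here the level is ωB97X-D/def2-TZVP//B3LYP-D3(BJ)/def2-SVP in the gas phase, energies are told in electronic energy and a barrier is measured from the reactant at its lowest located minimum, save where something else is named. For the step as a whole the calculation gives a reaction energy that comes to -32.6 kcal/mol between the separate, relaxed molecules of the two sides, in electronic energy at ωB97X-D/def2-TZVP//B3LYP-D3(BJ)/def2-SVP in the gas phase. On the way there the molecule has to pass a barrier that comes to 12.2 kcal/mol above the reactant at its lowest located minimum, in electronic energy at ωB97X-D/def2-TZVP//B3LYP-D3(BJ)/def2-SVP in the gas phase. The blind forecast of 32.0 kcal/mol for the barrier in electronic energy above the reactant at its lowest located minimum at ωB97X-D/def2-TZVP//B3LYP-D3(BJ)/def2-SVP in the gas phase was 19.8 kcal/mol too high.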